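In `CO[C:1]1=[CH:3][C:6](=O)[C@@H:4]1C[Si](C)(C)C>>CO/[C:1]([CH:3]=[C:6]=O)=[CH:4]/C[Si](C)(C)C`, the methoxy group stands on C1, the trimethylsilylmethyl group and a hydrogen stand on C4, the carbonyl oxygen stands on C6, and C3 carries one hydrogen. The reactant holds a four-membered ring with one carbonyl group, and C4 is bonded to both C1 and C6. The step drawn here, read from left to right, is an electrocyclic ring opening of a cyclobutenone to a vinylketene. Read from left to right, C6-C4 breaks, C6-C3 rises to a double bond, C1-C4 rises to a double bond, and C3-C1 drops to a single bond. The oxygen stays on C6, which ends up in the ketene unit.

How high is the barrier of this opening? What value does one and the same saddle point take in each kind of energy, at each level of theory and in each medium? And where does the step end relative to the reactant?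

To fix the terms, what follows is electronic energy at ωB97M-V/def2-TZVP on geometries from B3LYP-D3(BJ)/def2-SVP in the gas phase wherever nothing else is named, with each barrier counted from the reactant at its lowest located minimum. The calculation gives a barrier of 31.4 kcal/mol in electronic energy above the reactant at its lowest located minimum at ωB97M-V/def2-TZVP//B3LYP-D3(BJ)/def2-SVP in the gas phase. Zero-point energy is the next term, and the step then shows a barrier of 29.4 kcal/mol in electronic energy with zero-point energy above the reactant at its lowest located minimum at ωB97M-V/def2-TZVP//B3LYP-D3(BJ)/def2-SVP in the gas phase.

The enthalpy of activation is the enthalpy of the transition state minus that of the reactant, each one being the electronic energy plus the zero-point energy, the thermal energy and the pressure-volume term. The computed value is a barrier of 29.5 kcal/mol in enthalpy above the reactant at its lowest located minimum at ωB97M-V/def2-TZVP//B3LYP-D3(BJ)/def2-SVP in the gas phase. The thermal terms then extend to a barrier of 28.7 kcal/mol in free energy (harmonic, 1 atm) above the reactant at its lowest located minimum at ωB97M-V/def2-TZVP//B3LYP-D3(BJ)/def2-SVP in the gas phase. Another treatment of the low modes gives a barrier of 29.0 kcal/mol in free energy (low modes after Grimme, 1 atm) above the reactant at its lowest located minimum at ωB97M-V/def2-TZVP//B3LYP-D3(BJ)/def2-SVP in the gas phase. The other standard state gives a barrier of 28.7 kcal/mol in free energy (harmonic, 1 M) above the reactant at its lowest located minimum at ωB97M-V/def2-TZVP//B3LYP-D3(BJ)/def2-SVP in the gas phase. Applied to the low-mode treatment, it gives a barrier of 29.0 kcal/mol in free energy (low modes after Grimme, 1 M) above the reactant at its lowest located minimum at ωB97M-V/def2-TZVP//B3LYP-D3(BJ)/def2-SVP in the gas phase.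

The geometries now stay fixed while the electronic method changes. Side by side, on the geometries optimised at B3LYP-D3(BJ)/def2-SVP, the saddle point's and those of the minima on both sides, the barrier in electronic energy above the reactant at its lowest located minimum in the gas phase comes to 28.7 kcal/mol at B3LYP-D3(BJ)/def2-SVP, 29.1 kcal/mol at B3LYP/6-31G(d), 28.5 kcal/mol at B3LYP-D3(BJ)/6-31G(d), 26.4 kcal/mol at B3LYP-D3(BJ)/def2-TZVP and 31.4 kcal/mol at ωB97M-V/def2-TZVP. Taking the optimisation's own level as reference, in electronic energy in the gas phase, the change from B3LYP-D3(BJ)/def2-SVP to B3LYP/6-31G(d)//B3LYP-D3(BJ)/def2-SVP moves the barrier, counted from the reactant at its lowest located minimum, by 0.4 kcal/mol, which counts as about the same. Likewise, in electronic energy in the gas phase, the change from B3LYP-D3(BJ)/def2-SVP to B3LYP-D3(BJ)/6-31G(d)//B3LYP-D3(BJ)/def2-SVP moves the barrier, counted from the reactant at its lowest located minimum, by 0.1 kcal/mol, which counts as about the same. The remaining comparison is this: in electronic energy in the gas phase, the change from B3LYP-D3(BJ)/def2-SVP to B3LYP-D3(BJ)/def2-TZVP//B3LYP-D3(BJ)/def2-SVP lowers the barrier, counted from the reactant at its lowest located minimum, by 2.3 kcal/mol.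

Continuum solvent comes last: going from the gas phase to a conductor-like polarizable continuum model of acetonitrile at B3LYP-D3(BJ)/def2-SVP, in electronic energy, raises the barrier, counted from the reactant at its lowest located minimum, by 1.7 kcal/mol. With a second model of that solvent, going from the gas phase to the SMD (solvation model based on density) continuum model of acetonitrile at B3LYP-D3(BJ)/def2-SVP, in electronic energy, raises the barrier, counted from the reactant at its lowest located minimum, by 1.8 kcal/mol. For the other solvent, going from the gas phase to a conductor-like polarizable continuum model of toluene at B3LYP-D3(BJ)/def2-SVP, in electronic energy, moves the barrier, counted from the reactant at its lowest located minimum, by 0.9 kcal/mol, which counts as about the same.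

The ring opening has a 4.9 kcal/mol reaction energy in electronic energy between the minima at the two ends of the path at B3LYP-D3(BJ)/def2-SVP in the gas phase. The step has a 7.1 kcal/mol reaction energy in electronic energy between the minima at the two ends of the path at ωB97M-V/def2-TZVP//B3LYP-D3(BJ)/def2-SVP in the gas phase.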